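The forecaster thought at once of a dipolar cycloaddition: an azide adding across the double bond of an unsaturated nitrile to close a triazoline ring. What can be read off the drawings is this. The whole change is `N#CC[N:3]=[N+:9]=[N-:4].C/[CH:7]=[CH:8]/C#N>>C[C@@H:7]1[N:3](CC#N)[N:9]=[N:4][C@H:8]1C#N`. One molecule carries three nitrogens in a row, with a cyanomethyl group on N3, then N9 in the middle and N4 at the free end. The other is a trans alkene with a methyl group on C7 and a cyano group on C8. N3-C7 forms and N4-C8 forms, and the product is a ring of five atoms in which C7 and C8 are joined by a single bond and N3-N9 has also dropped from a double to a single bond.

The forecaster reasoned that the main orbital pairing would be the filled orbital of the azide with the empty orbital of the alkene. It reasoned that the largest coefficients in that pairing would lie on N3 and on C7. The bond between those two atoms was therefore expected to be the tighter contact at the saddle point, and the other new bond was expected to be the more stretched one. On the barrier, the forecaster argued that the azide would have to bend and give up part of its stabilisation, which should make the climb costly. It thought that the cyano group on the alkene would help, but that the methyl group on the same alkene would add resistance. It also thought that the cyanomethyl group would blunt the nucleophilic character of the azide. A trans alkene with two substituents was expected to bring both of them into the reacting region, so the forecaster expected a barrier above that of a more activated alkene with one substituent. For the position of the saddle point, the forecaster pictured a bent azide and a pyramidalised alkene with neither new bond near its final length, and it judged that this should count as a central transition state.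

Now to the computed result, beginning with names: partner A is `N#CC[N:3]=[N+:9]=[N-:4]`, which bears N3, N4 and N9, and partner B is `C/[CH:7]=[CH:8]/C#N`, which bears C7 and C8. In the optimised saddle point the reacting atoms form a ring of five atoms, and the path has a single stage. The contact at the substituted nitrogen comes out as N3-C7 measuring 2.08 Å at the transition state. For this distance, the forecast of 2.12 Å for N3-C7 is 0.04 Å longer than the calculated value and counts as a hit. At the free end of the azide the optimised structure has N4-C8 measuring 2.21 Å. The forecast of 2.35 Å for N4-C8 is 0.14 Å longer than the calculated value and counts as a hit. For scale, the finished ring has N3-C7 measuring 1.47 Å at the product end of the path and N4-C8 measuring 1.51 Å.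

Lengths are one way of asking how far the bonds have come; bond orders are another. A word on terms: by bond order is meant the Wiberg bond order in the IAO basis, by charge the IAO charge, at B3LYP-D3(BJ)/def2-SVP. The two new contacts appear as N3-C7 with a bond order of 0.36 at the transition state and N4-C8 with a bond order of 0.33. Within the partners, the calculation finds C7-C8 with a bond order of 1.44, and in the azide chain N3-N9 with a bond order of 1.38 and N9-N4 with a bond order of 2.14. Counted as progress, on average the two forming bonds stand at 36% of their change in bond order. As to where the saddle point lies along the path, the blind forecast that the transition state would be central does not hold: the saddle point is early.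

That leaves the energy. The convention is as follows: energies are given in electronic energy at ωB97M-V/def2-TZVP//B3LYP-D3(BJ)/def2-SVP in the gas phase, unless something else is named, and a barrier is counted from the separated molecules. What it costs to bring each molecule into its saddle-point shape can be asked separately, and here the electronic distortion energy of partner B at B3LYP-D3(BJ)/def2-SVP in the gas phase, 8.7 kcal/mol, is smaller than that of partner A, 20.4 kcal/mol. Set against these costs is an electronic interaction energy of -16.0 kcal/mol between the two distorted partners at the transition state at B3LYP-D3(BJ)/def2-SVP in the gas phase. The ring closure itself comes with a reaction energy of -27.2 kcal/mol in electronic energy between the separate, relaxed molecules of the two sides at ωB97M-V/def2-TZVP//B3LYP-D3(BJ)/def2-SVP in the gas phase. The height of the climb depends on the functional chosen: on the geometries optimised at B3LYP-D3(BJ)/def2-SVP, the saddle point's and those of the minima on both sides, the barrier in electronic energy above the separated molecules in the gas phase comes to 13.0 kcal/mol at B3LYP-D3(BJ)/def2-SVP, 19.8 kcal/mol at B3LYP/6-31G(d), 17.7 kcal/mol at M06-2X/6-311+G(d,p), 16.7 kcal/mol at ωB97X-D/def2-SVP and 19.1 kcal/mol at ωB97M-V/def2-TZVP. On the height of the climb, the blind forecast of 22.0 kcal/mol for the barrier in electronic energy above the separated molecules at ωB97M-V/def2-TZVP//B3LYP-D3(BJ)/def2-SVP in the gas phase lies 2.9 kcal/mol over the calculated value.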